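`CC(=O)O[C:8]1=[CH:4][C@@H:7](C)[N:3]=[N:6][CH2:1]1>>CC(=O)O[C:8](/[CH:4]=[CH:7]\C)=[CH2:1].[N:3]#[N:6]`

`COC(OC)[C:8]1=[CH:4][C@@H:7](C)[N:3]=[N:6][CH2:1]1>>COC(OC)[C:8](/[CH:4]=[CH:7]\C)=[CH2:1].[N:3]#[N:6]`

Read from left to right, both reactions drawn here are of one class: each is a retro-Diels-Alder loss of dinitrogen from a 3,6-dihydropyridazine to a diene.

The single change between the two structures is the group on C8: the acetoxy member carries an acetoxy group there, bound through its single-bonded oxygen, and the dimethoxymethyl member carries a carbon with two methoxy groups and one hydrogen. Everything else in the two drawings is shared. Each reactant is a six-membered ring running C8, C4, C7, N3, N6, C1. C8 and C4 are joined by the ring's carbon-carbon double bond, N3 and N6 by its nitrogen-nitrogen double bond. C7 is a stereocentre with a methyl group and one hydrogen, and C1 is a methylene carbon. In both reactions C7-N3 breaks and C1-N6 breaks, which takes the two nitrogens out of the ring as dinitrogen. No bond forms between atoms that were apart. C7-C4 rises to a double bond, C8-C1 rises to a double bond, C4-C8 drops to a single bond, and N6-N3 rises to a triple bond. The changed group sits on C8, an atom that keeps all its neighbours; C8 stands next to C1, which loses its bond to N6, and two bonds from C7. Besides dinitrogen, each reaction gives an open-chain diene with a methylene end at C1, the methyl group on C7 and the changed group on C8.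

All barriers here are electronic energies in the gas phase; both members' barriers are counted from the reactant at its lowest located minimum; one set of geometries, from B3LYP-D3(BJ)/def2-SVP, serves both levels; a gap is called only where it is larger than 1.0 kcal/mol.

At B3LYP-D3(BJ)/def2-SVP one finds a barrier of 13.4 kcal/mol for the acetoxy member and of 13.7 kcal/mol for the dimethoxymethyl member; at 0.3 kcal/mol apart the two are too close to call.

The barriers at B3LYP-D3(BJ)/def2-TZVP are 11.6 kcal/mol for the acetoxy member and 12.9 kcal/mol for the dimethoxymethyl member; the acetoxy member's is the lower by 1.3 kcal/mol.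

The change from B3LYP-D3(BJ)/def2-SVP to B3LYP-D3(BJ)/def2-TZVP moves the acetoxy member's barrier by -1.8 kcal/mol and the dimethoxymethyl member's by -0.8 kcal/mol; with its sign, as the dimethoxymethyl member's barrier less the acetoxy member's, the gap reads +0.3 kcal/mol and then +1.3 kcal/mol: a move of 1.0 kcal/mol.

Among 315 counted pairs that 253 reactions of the class form, the median size of a barrier's move is 1.6 kcal/mol, that of a gap's move 0.3 kcal/mol; 0.7 kcal/mol or less is the move of eight gaps in ten; the order that is called at B3LYP-D3(BJ)/def2-SVP, in 144 pairs, stands at B3LYP-D3(BJ)/def2-TZVP in 123, is turned round in none and is too close to call in 21; this pair is among those counted.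

As for a further pair of this class, the gap at B3LYP-D3(BJ)/def2-TZVP is estimated as the gap at B3LYP-D3(BJ)/def2-SVP, plus or minus 0.7 kcal/mol in eight cases of ten; the barriers themselves move at least twice as far: 1.6 kcal/mol in the median against 0.3 kcal/mol; none of these numbers says how accurate either level is.

For this pair the gap's move is 1.0 kcal/mol: beyond the 0.7 kcal/mol that covers eight cases of ten; too close to call at B3LYP-D3(BJ)/def2-SVP, the pair's order is called at B3LYP-D3(BJ)/def2-TZVP: the acetoxy member has the lower barrier.

How often such an estimate holds was counted on some computed cases of the class; for further cases it may hold less often.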